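`CC[CH:1]=[N+:7]=[N-:4].C/[N:2]=[CH:6]/CC(F)(F)F`

Which bonds have to be made, and which change, among C1, N7 and N4 of the one molecule and N2 and C6 of the other, in `CC[CH:1]=[N+:7]=[N-:4].C/[N:2]=[CH:6]/CC(F)(F)F>>CC[C@H:1]1[N:7]=[N:4][N:2](C)[C@@H:6]1CC(F)(F)F`?

The step drawn here, read from left to right, is a 1,3-dipolar cycloaddition of a diazo compound to an imine.

What are the two molecules? The diazo compound `CC[CH:1]=[N+:7]=[N-:4]` holds a chain of three reacting atoms, C1, N7 and N4. C1 carries an ethyl group and a hydrogen and is drawn with a double bond to N7, and N7 is drawn with a double bond to N4. N7 bears the formal positive charge and N4 the formal negative charge. The imine `C/[N:2]=[CH:6]/CC(F)(F)F` has its double bond between N2 and C6. N2 carries a methyl group. C6 carries a hydrogen and a methylene group, and that methylene group bears the trifluoromethyl group.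

Which bonds are new? Two bonds form: C1-C6 joins the two carbon atoms, and N4-N2 joins the two nitrogen atoms at the ends of the reacting chains. No bond breaks.

What becomes of the drawn double bonds? C1-N7 drops to a single bond, and C6-N2 drops to a single bond. N7-N4 is drawn as a double bond on both sides of the arrow.

What do the reacting atoms form on the way? At the saddle point they form a ring of five atoms.

What is new in the product `CC[C@H:1]1[N:7]=[N:4][N:2](C)[C@@H:6]1CC(F)(F)F`? It is a neutral five-membered ring with N7, N4 and N2 in a row. N2 now bears three single bonds, and C1 and C6 are now drawn as stereocentres.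

Barriers from the separated molecules, in electronic energy, in the gas phase, on geometries optimised at B3LYP-D3(BJ)/def2-SVP. +3.0 kcal/mol: by so much this step's barrier moves from B3LYP-D3(BJ)/def2-SVP, 13.8 kcal/mol, to ωB97M-V/def2-TZVP, 16.8 kcal/mol. Of its class 61 steps are computed alike: for them that move has a median of +3.1 kcal/mol, and eight of ten lie between +2.0 kcal/mol and +4.2 kcal/mol: this step lies inside that span. What to allow for on a next step of this class computed alike: 1.1 kcal/mol around the barrier at B3LYP-D3(BJ)/def2-SVP with the class's median added, as in eight of ten or more of these steps. This step's own sum, 16.9 kcal/mol, misses its barrier at ωB97M-V/def2-TZVP by 0.1 kcal/mol: within the allowance; taken as it is, the barrier at B3LYP-D3(BJ)/def2-SVP misses that at ωB97M-V/def2-TZVP by 3.0 kcal/mol; this step is one of the 61 steps counted.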